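`C[C@@H]1[C@@H](C)[C@H:4]2[CH:6]=[CH:7][C@@H:9]1[C:3](=O)[O:2]2>>O=[C:3]=[O:2].C[C@@H]1[C@@H](C)[CH:4]=[CH:6][CH:7]=[CH:9]1`

`C[C@@H]1[C@@H](S(C)(=O)=O)[C@H:4]2[CH:6]=[CH:7][C@@H:9]1[C:3](=O)[O:2]2>>O=[C:3]=[O:2].C[C@@H]1[C@@H](S(C)(=O)=O)[CH:4]=[CH:6][CH:7]=[CH:9]1`

One class holds both reactions shown: taken from left to right as drawn, either one is a retro-Diels-Alder loss of carbon dioxide from the bicyclic adduct of a 2-pyrone and an alkene.

The single change between the two structures is one substituent on the carbocyclic ring: a methyl group in the methyl member, a methylsulfonyl group in the methylsulfonyl member, each on the same ring carbon. On the left-hand side of each reaction stands one bicyclic molecule with C4 and C9 as its bridgeheads. Three bridges join these two atoms: C6 and C7; two unlabelled ring carbons; and the ring oxygen O2 with the carbonyl carbon C3. On the right-hand side stand two molecules, carbon dioxide and a six-membered ring with two double bonds. In both reactions C9-C3 and C4-O2 break. C6-C4 and C9-C7 each rise to a double bond, and C7-C6 drops to a single bond. O2-C3 rises to a double bond, in the carbon dioxide. The carbon that bears the changed group is bonded to C4 on both sides, so the group sits next to an atom whose bonds change: on the left-hand side next to the bridgehead C4, on the right-hand side next to C4 as one end of the two double bonds.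

Lower means more negative or less positive, and a lower member is named only where the two differ by more than 1.0 kcal/mol; right-hand side less left-hand side, taken between the separate, relaxed molecules of the two sides: that is either member's reaction energy; the same structures, those optimised at B3LYP-D3(BJ)/def2-SVP, are used at both levels; the reaction energies compared are electronic ones, for the gas phase.

Taken at B3LYP/def2-SVP, the reaction energy is -7.7 kcal/mol in the methyl member's case and -12.1 kcal/mol in the methylsulfonyl member's, so that the methylsulfonyl member lies 4.4 kcal/mol lower.

At B3LYP-D3(BJ)/def2-SVP, -2.0 kcal/mol is computed as the reaction energy of the methyl member, -6.4 kcal/mol as that of the methylsulfonyl member, so that the methylsulfonyl member lies 4.4 kcal/mol lower.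

The difference, the methylsulfonyl member's reaction energy less the methyl member's, is itself a reaction energy: that of a formal exchange, the methylsulfonyl member's reaction run forwards and the methyl member's run backwards.

Between B3LYP/def2-SVP and B3LYP-D3(BJ)/def2-SVP the shifts in reaction energy are +5.7 kcal/mol for the methyl member, +5.7 kcal/mol for the methylsulfonyl member: the difference stays at -4.4 kcal/mol, the same to the tenth.

For 115 counted pairs from 117 reactions of the class, a pair's difference changes by a median of 0.2 kcal/mol, against 6.0 kcal/mol for a reaction energy alone, both as sizes; in eight pairs out of ten the change is 0.6 kcal/mol or less; a lower member is named at B3LYP/def2-SVP in 59 pairs; at B3LYP-D3(BJ)/def2-SVP that member stays lower in 47, gives way in none, and the call is too close in 12; this pair is one of the pairs counted for the class.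

Looking ahead to the next pair of this class, carry the difference at B3LYP/def2-SVP over unchanged; eight times out of ten the difference at B3LYP-D3(BJ)/def2-SVP lies within 0.6 kcal/mol of that; of the 59 ranked pairs the ranking survives in 47; one reaction energy alone shifts by 6.0 kcal/mol in the median, at least double the 0.2 kcal/mol of a difference; the 0.6 kcal/mol reflects how the differences scatter, not how accurate either level is.

In this pair the difference is the same to the tenth at both settings, within the rule's 0.6 kcal/mol; at B3LYP/def2-SVP as at B3LYP-D3(BJ)/def2-SVP, the lower reaction energy belongs to the methylsulfonyl member.

How often such an estimate holds was counted on some computed cases of the class; for further cases it may hold less often.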